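`CC(C)C[C@@H:8]([O:7][CH:9]=[CH2:4])[CH:3]=[CH2:5]`

Notes to self on what "the barrier" means for this rearrangement. C4-C5 forms and O7-C8 breaks, in the same step. Around them the drawn structures shift: C9-O7 rises to a double bond, C8-C3 rises to a double bond, C4-C9 drops to a single bond, C3-C5 drops to a single bond. The reactant is `CC(C)C[C@@H:8]([O:7][CH:9]=[CH2:4])[CH:3]=[CH2:5]` and the product is `CC(C)C/[CH:8]=[CH:3]/[CH2:5][CH2:4][CH:9]=[O:7]`. The allyl vinyl ether becomes an unsaturated aldehyde. At the saddle point the reacting atoms form a ring of six atoms, in the boat shape.

Questions for later: how high is the climb, and how does its value depend on the kind of energy, the level and the medium?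

Convention before any value: the level is ωB97M-V/def2-TZVP//B3LYP-D3(BJ)/def2-SVP in the gas phase and the energies are given in electronic energy, unless something else is named; a barrier is counted from the reactant at its lowest located minimum.

Starting point is the bare value, where the calculation gives a barrier in electronic energy above the reactant at its lowest located minimum at ωB97M-V/def2-TZVP//B3LYP-D3(BJ)/def2-SVP in the gas phase that comes to 36.3 kcal/mol.

Now the kinds of energy. With the vibrational ground state included I get a barrier in electronic energy with zero-point energy above the reactant at its lowest located minimum at ωB97M-V/def2-TZVP//B3LYP-D3(BJ)/def2-SVP in the gas phase that comes to 34.8 kcal/mol. The enthalpy of activation is the difference in enthalpy between the saddle point and the reactant, meaning the electronic difference plus zero-point and thermal terms. For this step that is a barrier in enthalpy above the reactant at its lowest located minimum at ωB97M-V/def2-TZVP//B3LYP-D3(BJ)/def2-SVP in the gas phase that comes to 34.5 kcal/mol. Next in line is a barrier in free energy (harmonic, 1 atm) above the reactant at its lowest located minimum at ωB97M-V/def2-TZVP//B3LYP-D3(BJ)/def2-SVP in the gas phase that comes to 35.4 kcal/mol. Treating the low modes differently yields a barrier in free energy (low modes after Grimme, 1 atm) above the reactant at its lowest located minimum at ωB97M-V/def2-TZVP//B3LYP-D3(BJ)/def2-SVP in the gas phase that comes to 35.3 kcal/mol. Changing the standard state leaves me with a barrier in free energy (harmonic, 1 M) above the reactant at its lowest located minimum at ωB97M-V/def2-TZVP//B3LYP-D3(BJ)/def2-SVP in the gas phase that comes to 35.4 kcal/mol.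

Then the level of theory, same geometries throughout: the barrier in electronic energy above the reactant at its lowest located minimum in the gas phase, always with the saddle point and the minima on both sides as optimised at B3LYP-D3(BJ)/def2-SVP, comes to 29.5 kcal/mol at B3LYP-D3(BJ)/def2-SVP, 37.7 kcal/mol at M06-2X/6-31G(d), 35.0 kcal/mol at ωB97X-D/6-311+G(d,p), 35.7 kcal/mol at ωB97X-D/def2-TZVP and 36.3 kcal/mol at ωB97M-V/def2-TZVP. Against the geometry's own level, in electronic energy in the gas phase, the change from B3LYP-D3(BJ)/def2-SVP to M06-2X/6-31G(d)//B3LYP-D3(BJ)/def2-SVP raises the barrier, counted from the reactant at its lowest located minimum, by 8.2 kcal/mol. Likewise, in electronic energy in the gas phase, the change from B3LYP-D3(BJ)/def2-SVP to ωB97X-D/6-311+G(d,p)//B3LYP-D3(BJ)/def2-SVP raises the barrier, counted from the reactant at its lowest located minimum, by 5.5 kcal/mol. With the other basis, in electronic energy in the gas phase, the change from B3LYP-D3(BJ)/def2-SVP to ωB97X-D/def2-TZVP//B3LYP-D3(BJ)/def2-SVP raises the barrier, counted from the reactant at its lowest located minimum, by 6.2 kcal/mol.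

Finally the medium. For toluene, going from the gas phase to a conductor-like polarizable continuum model of toluene at B3LYP-D3(BJ)/def2-SVP, in electronic energy, moves the barrier, counted from the reactant at its lowest located minimum, by 0.7 kcal/mol, which counts as about the same, while going from the gas phase to the SMD (solvation model based on density) continuum model of toluene at B3LYP-D3(BJ)/def2-SVP, in electronic energy, lowers the barrier, counted from the reactant at its lowest located minimum, by 1.1 kcal/mol. For acetonitrile, going from the gas phase to a conductor-like polarizable continuum model of acetonitrile at B3LYP-D3(BJ)/def2-SVP, in electronic energy, lowers the barrier, counted from the reactant at its lowest located minimum, by 1.4 kcal/mol, and going from the gas phase to the SMD (solvation model based on density) continuum model of acetonitrile at B3LYP-D3(BJ)/def2-SVP, in electronic energy, lowers the barrier, counted from the reactant at its lowest located minimum, by 1.5 kcal/mol.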